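Take a look at this drawing with me: `CC[C:2]#[N+:3][CH2-:7].COC(=O)C[C:8](C)=[CH2:5]>>CC[C:2]1=[N:3][CH2:7][CH2:5][C@@:8]1(C)CC(=O)OC`. The forecaster thought right away that the left-hand molecule should be a very reactive dipole. As drawn, from left to right, this step is a 1,3-dipolar cycloaddition of a nitrile ylide to an alkene. To keep the two molecules apart, partner A is `[CH2-:7][N+:3]#[C:2]CC`, which bears C2, N3 and C7, and partner B is `[CH2:5]=[C:8](C)CC(=O)OC`, which bears C5 and C8.

What can you read off the drawing before anyone works anything out? In partner A, C2 carries an ethyl group and is triple-bonded to N3. N3 is bonded in turn to C7, a methylene carbon with a formal negative charge. In partner B, C5 is the bare methylene end of the double bond, and C8 carries a methyl group and a methylene arm that ends in the methyl ester. Two bonds form: C2-C8 closes at the substituted alkene carbon, and C7-C5 closes between the two methylene carbons. The product as drawn holds a five-membered ring with a carbon-nitrogen double bond, and one of its ring carbons is quaternary.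

Now put yourself in the forecaster's place. Where on the path would the saddle point sit? The forecaster concluded that the transition state should come early, since the dipole would be so reactive and the step should be strongly exothermic. Both forming bonds should then still be long at that point. Would they be equal? The forecaster expected C7-C5 to be the shorter of the pair, since two unsubstituted methylene carbons would meet there. It assumed, probably mistakenly, that the largest occupied-orbital coefficient of the ylide would reach the bare alkene end at that bond; in a simple nitrile ylide that coefficient usually lies on the nitrile carbon, here C2. It reasoned that C2-C8 should be the longer one, since C8 would be the substituted end and C2 would have to bend out of its linear arrangement. And how high would the climb be? The forecaster reasoned that an alkene with no conjugating group should still react readily, while bending the ylide and giving up the weak complex should add to the cost.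

Now to the calculation. Does the path break into parts? The path has a single stage. The saddle point on it carries a single imaginary frequency of 326i cm-1.

Take the bond at the substituted carbon. The optimised structure has C2-C8 at 2.42 Å at the transition state. The forecast of 2.45 Å for C2-C8 proved 0.03 Å too long, which counts as a hit. Next comes the bond between the methylene carbons, with C7-C5 at 2.50 Å. The forecast of 2.25 Å for C7-C5 proved 0.25 Å too short. Set side by side, C2-C8 at the transition state, 2.42 Å, is shorter than C7-C5, 2.50 Å. And what does the imaginary mode do with the pair? Of the stretching of the two forming bonds in the imaginary mode, C7-C5 makes up 68%.

How far have the forming bonds come? Before you read any bond order, note that the charges are IAO charges and the bond orders are of Wiberg's kind, in the IAO basis, at B3LYP-D3(BJ)/def2-SVP. The saddle point has a C2-C8 bond order of 0.22 at the transition state and a C7-C5 bond order of 0.25. On average the two forming bonds stand at 24% of their change in bond order. The blind forecast that the transition state would be early holds: the saddle point is early. Comparing the two forming bonds, at the transition state, C7-C5 and C2-C8 are about equally far along, and the structure has a synchronicity of 0.97 at the transition state. Inside the partners, the calculation shows a C8-C5 bond order of 1.66 at the transition state and a C7-N3 bond order of 1.44.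

Does charge move between the partners? Partner A has given up 0.12 e of charge at the transition state, and partner B has taken up 0.12 e of charge at the transition state. And the frontier orbitals of the two? The gap from the HOMO of partner B to the LUMO of partner A at B3LYP-D3(BJ)/def2-SVP, 6.9 eV, is larger than the gap from the HOMO of partner A to the LUMO of partner B at B3LYP-D3(BJ)/def2-SVP, 5.4 eV.

Now the energies. Energies are given in electronic energy at ωB97X-D/def2-TZVP//B3LYP-D3(BJ)/def2-SVP in the gas phase and a barrier is counted from the complex of the two partners, unless something else is named. What does it cost to bring each partner into its shape at the saddle point? The electronic distortion energy of partner B at B3LYP-D3(BJ)/def2-SVP in the gas phase, 7.2 kcal/mol, is smaller than that of partner A, 10.8 kcal/mol. Against that cost stands an electronic interaction energy of -16.3 kcal/mol between the two distorted partners at the transition state at B3LYP-D3(BJ)/def2-SVP in the gas phase. For the step as a whole, the calculation arrives at a reaction energy of -70.0 kcal/mol at ωB97X-D/def2-TZVP//B3LYP-D3(BJ)/def2-SVP in the gas phase, in electronic energy, between the minima at the two ends of the path.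

So how high is the climb? The barrier in electronic energy above the complex of the two partners in the gas phase, always with the saddle point and the minima on both sides as optimised at B3LYP-D3(BJ)/def2-SVP, comes to 9.2 kcal/mol at B3LYP-D3(BJ)/def2-SVP, 8.5 kcal/mol at B3LYP-D3(BJ)/6-31G(d), 11.2 kcal/mol at M06-2X/6-311+G(d,p), 12.0 kcal/mol at ωB97X-D/6-311+G(d,p) and 12.6 kcal/mol at ωB97X-D/def2-TZVP. The blind forecast of 13.0 kcal/mol for the barrier in electronic energy above the complex of the two partners at ωB97X-D/def2-TZVP//B3LYP-D3(BJ)/def2-SVP in the gas phase proved 0.4 kcal/mol too high, which counts as a hit.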